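`C#C[C@H]1[N:2](C)[CH2:3]1`

Two bonds change in this reaction: N2-H3 forms and C3-H3 breaks. Which other reactions change the same two bonds, and how high a barrier do they lead one to write down for this case before it has been treated itself? The question is taken up below in that order: the structures, then the calculated energies of the case, then the class and its estimate, and finally the geometry of the saddle point.

The reactant is `C#C[C@@H]1CN1C`, written with labels as `C#C[C@H]1[N:2](C)[CH2:3]1`. It contains a three-membered ring made of the nitrogen N2, the methylene carbon C3 and a further carbon, a stereocentre, that carries the ethynyl group. N2 bears a methyl group as well. H3 is one of the two hydrogens on C3. In the product, `C#C[C@H]1[NH+:2](C)[CH-:3]1`, the ring, the ethynyl group and the methyl group are drawn as they were. The former H3 now sits on N2, which carries a formal positive charge, and C3, left with one hydrogen, carries a formal negative charge. N2 and C3 are direct neighbours in the ring, so the hydrogen passes between two bonded atoms. The reacting atoms N2, C3 and H3 form a ring of three atoms at the transition state.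

How much energy does such a transfer between neighbours demand? For what comes next, the level is ωB97M-V/def2-TZVP//B3LYP-D3(BJ)/def2-SVP in the gas phase and the energies are given in electronic energy, unless something else is named; a barrier is counted from the minimum at the reactant end of the path. For this reaction the calculation finds a barrier of 68.5 kcal/mol in electronic energy above the minimum at the reactant end of the path at ωB97M-V/def2-TZVP//B3LYP-D3(BJ)/def2-SVP in the gas phase. The charge-separated product is reached with a reaction energy of 50.0 kcal/mol in electronic energy between the minima at the two ends of the path at ωB97M-V/def2-TZVP//B3LYP-D3(BJ)/def2-SVP in the gas phase. As to where the saddle point lies on the path, the saddle point is late.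

What was available for an estimate ahead of these numbers? A set of reactions defined by the same bond changes serves as the reference.

The members of the class share this much: N2-H3 forms, and C3-H3 breaks, from one reactant molecule, in the data set of Grambow, Pattanaik and Green, computed anew at B3LYP-D3(BJ)/def2-SVP. Nothing else is shared by rule. The numbers of the class are counted over 52 of the reactions of this class from the data set of Grambow, Pattanaik and Green that we have computed anew, drawn by lot, each with a path of our own that joins its two ends.

The anchor taken from this set is a median barrier of the class of 75.6 kcal/mol in electronic energy above the minimum at the reactant end of the path. The upper part of the distribution is marked by a 90th-percentile barrier of the class of 88.3 kcal/mol. Applied to the present case, the class card's estimate of 75.8 kcal/mol for the barrier in electronic energy above the minimum at the reactant end of the path at ωB97M-V/def2-TZVP//B3LYP-D3(BJ)/def2-SVP in the gas phase, made without this reaction, came out 7.3 kcal/mol too high. How reliable is this procedure over the set itself? The test by omission yields a mean absolute error of 8.9 kcal/mol for the card's own estimate of the barrier in electronic energy (the median of the other members), each member left out in turn.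

The same reference set also describes the geometry of the hydrogen transfer. For the forming bond it shows a median N2-H3 length of 1.18 Å at the transition states of the class, bracketed by a 10th-percentile N2-H3 length of 1.12 Å and a 90th-percentile N2-H3 length of 1.25 Å. For the breaking bond it shows a median C3-H3 length of 1.39 Å. Where does the hydrogen stand at the saddle point of the case under discussion? For the bond to nitrogen, the class card's estimate of 1.18 Å for N2-H3 at the transition state, made without this reaction, came out 0.03 Å too long. For the bond to carbon, the class card's estimate of 1.39 Å for C3-H3 at the transition state, made without this reaction, came out 0.02 Å too short. The optimised saddle point itself has N2-H3 at 1.15 Å and C3-H3 at 1.41 Å at the transition state.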